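Which of the two new bonds has come further when this pair reaches its saddle point? We put the step on the board: `O=C1CC[N+:5](=[CH2:3])[N-:4]1.COC[N:8]=[CH2:2]>>COC[N:8]1[N:4]2C(=O)CC[N:5]2[CH2:3][CH2:2]1`. The step drawn here, read from left to right, is a 1,3-dipolar cycloaddition of an azomethine imine to an imine. This way round is computed here as a rival to the other one; whether partners of these two kinds take it in an experiment is not said here. Let us name the players: partner A is `[CH2:3]=[N+:5]1CCC(=O)[N-:4]1`, which bears C3, N4 and N5, and partner B is `[CH2:2]=[N:8]COC`, which bears C2 and N8.

We start with partner A. Its five-membered ring runs from the carbonyl carbon through two methylene groups to N5, on to N4, and back to the carbonyl carbon. N5 carries the formal positive charge and a double bond to the methylene carbon C3. N4 carries the formal negative charge and is bonded to the carbonyl carbon. In partner B, C2 is a methylene end doubly bonded to N8, and N8 bears the methoxymethyl group.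

Reading across the arrow, we see that C3-C2 forms and N4-N8 forms, and these two new bonds close a second five-membered ring of N8, N4, N5, C3 and C2. C3-N5 drops to a single bond, and C2-N8 drops to a single bond. One word on our yardstick: by bond order is meant the Wiberg bond order in the IAO basis, by charge the IAO charge, at B3LYP-D3(BJ)/def2-SVP. So we have our questions. How long are the new bonds at the saddle point, and how far has each come? Which partner gives electrons? What does bending each partner cost, and how high is the climb?

Take the geometry. The reacting atoms form a ring of five atoms at the transition state, and the exo form is the one before us. The optimised structure has a single imaginary frequency of 503i cm-1. What moves in that mode? Of the stretching of the two forming bonds in the imaginary mode, C3-C2 makes up 87%. The same structure has 1.97 Å for C3-C2 and 2.29 Å for N4-N8 at the transition state. For comparison, we write down C3-C2 measuring 1.55 Å at the product end of the path and N4-N8 measuring 1.39 Å.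

Now our opening question: at the transition state, N4-N8 is less advanced than C3-C2, because the bond order of C3-C2 at the transition state, 0.52, is larger than that of N4-N8, 0.26. The two forming bonds have made 39% of their change in bond order on average at the transition state, and this is an early transition state. We also note a synchronicity of 0.66 at the transition state, and along the path the bonds change in one stage. What of the bonds already present in the drawing? The structure carries a C3-N5 bond order of 1.27 at the transition state, a C2-N8 bond order of 1.48 and an N5-N4 bond order of 1.26.

Which way do the electrons go? Partner A has given up 0.10 e of charge at the transition state, and partner B has taken up 0.10 e of charge at the transition state. For the frontier orbitals, the gap from the HOMO of partner B to the LUMO of partner A at B3LYP-D3(BJ)/def2-SVP, 5.2 eV, is smaller than the gap from the HOMO of partner A to the LUMO of partner B at B3LYP-D3(BJ)/def2-SVP, 5.9 eV.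

We turn to energies, with one convention on the board: energies are given in electronic energy with zero-point energy at PBE0-D3(BJ)/def2-SVP//B3LYP-D3(BJ)/def2-SVP in the gas phase, unless something else is named, and a barrier is counted from the complex of the two partners. What does it cost to bend each partner into shape? The electronic distortion energy of partner A at B3LYP-D3(BJ)/def2-SVP in the gas phase, 18.4 kcal/mol, is larger than that of partner B, 12.6 kcal/mol. Once bent, the partners meet with an electronic interaction energy of -23.8 kcal/mol between the two distorted partners at the transition state at B3LYP-D3(BJ)/def2-SVP in the gas phase.

How high is the climb, then? The calculation gives a barrier in electronic energy with zero-point energy above the complex of the two partners at PBE0-D3(BJ)/def2-SVP//B3LYP-D3(BJ)/def2-SVP in the gas phase that comes to 17.4 kcal/mol. And where does the step end? The path closes with a -14.9 kcal/mol reaction energy in electronic energy with zero-point energy between the minima at the two ends of the path at PBE0-D3(BJ)/def2-SVP//B3LYP-D3(BJ)/def2-SVP in the gas phase.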